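Notes to self on the fragmentation of `CCCO` by `C=NON`. The full labelled reaction is `[OH:8][CH2:7][CH2:9][CH3:5].NO[N:11]=[CH2:6]>>[O:8]=[CH2:7].[CH2:5]=[CH2:9].NO[NH:11][CH3:6]`.

Start with what the drawings show. In `[OH:8][CH2:7][CH2:9][CH3:5]` the hydroxyl hydrogen H8 sits on O8, O8 sits on the methylene C7, C7 is joined to the methylene C9, and C9 to the terminal carbon C5, which carries H5. In `NO[N:11]=[CH2:6]` the reacting unit is the double bond between the methylene C6 and N11. N11 also carries an oxygen, and that oxygen carries an amino group. C6 has only hydrogens besides N11.

Now the bookkeeping. Two hydrogens go across to the other molecule: H8-N11 forms and H5-C6 forms. To release them, O8-H8 breaks and C5-H5 breaks. In the middle of the chain C7-C9 breaks, so the alcohol comes apart into two pieces. C7-O8 rises to a double bond, giving `[CH2:7]=[O:8]`. C9-C5 rises to a double bond, giving `[CH2:5]=[CH2:9]`. C6-N11 drops to a single bond, giving `[CH3:6][NH:11]ON`. Tracing H8, O8, C7, C9, C5, H5, C6, N11 and returning to H8 gives a ring of eight reacting atoms at the transition state.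

Questions to carry along the path. Do the two hydrogen transfers and the cleavage of the carbon chain happen in one go or in sequence? Where on the path does the transition state lie? How high is the barrier? How much of the chain bond is left near the product end?

Conventions, so I do not mix things up later: the bond orders are of Wiberg's kind, in the IAO basis and the charges are IAO charges. Also, the level is B3LYP-D3(BJ)/def2-SVP in the gas phase and the energies are given in electronic energy, unless something else is named; a barrier is counted from the complex of the two partners.

On the sequence, the calculation gives one clear pairing at the oxygen end of the ring: along the path H8-N11 and O8-H8 change together. Set against the carbon chain, along the path O8-H8 changes before C7-C9. Set against the other hydrogen, along the path O8-H8 changes before C5-H5. On the overall shape, the path has a single stage.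

Next, the top of the path. Things to look at there: where H8 stands between O8 and N11, where H5 stands between C5 and C6, and what length the chain bond C7-C9 has. The calculation finds that at 51% of the stretch of the path in which the bonds change the electronic energy at B3LYP-D3(BJ)/def2-SVP in the gas phase is 77.8 kcal/mol above the complex of the two partners, with H5-C6 at 1.25 Å (bond order 0.59), H8-N11 at 1.06 Å (0.77), C5-H5 at 1.45 Å (0.35), C7-C9 at 1.75 Å (0.67), O8-H8 at 1.71 Å (0.13). As for its position, the transition state lies at 51% of the stretch of the path in which the bonds change. For the height, the calculation gives a barrier of 77.8 kcal/mol in electronic energy above the complex of the two partners at B3LYP-D3(BJ)/def2-SVP in the gas phase. A single-point energy on the same geometry gives a barrier of 89.0 kcal/mol in electronic energy above the complex of the two partners at ωB97M-V/def2-TZVP//B3LYP-D3(BJ)/def2-SVP in the gas phase.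

Then move on toward the product end. The thing to check is the chain bond C7-C9, along with the two contacts that the hydrogens leave, O8-H8 and C5-H5. According to the calculation, at 96% of the stretch of the path in which the bonds change the electronic energy at B3LYP-D3(BJ)/def2-SVP in the gas phase is 57.4 kcal/mol above the complex of the two partners, with H5-C6 at 1.10 Å (bond order 0.89), H8-N11 at 1.02 Å (0.86), C5-H5 at 1.81 Å (0.06), C7-C9 at 2.21 Å (0.15), O8-H8 at 1.90 Å (0.05).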